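Let us start with the bonds that change, read off `CC[C:2]1=[CH:6][CH:8]=[CH:5]C1.C[N:9]=[O:7]>>CC[C@@:2]12C[C@@H:5]([CH:8]=[CH:6]1)[N:9](C)[O:7]2`. We have a cyclopentadiene carrying an ethyl group and a nitroso compound carrying a methyl group on nitrogen. C5-N9 forms and C2-O7 forms, and the product is a bicycle with a nitrogen-oxygen bridge. On the path we follow, at the reactant end of the path the two partners lie side by side in one complex.

Bond by bond, the Wiberg order (IAO basis, at B3LYP-D3(BJ)/def2-SVP) at the reactant end of the path, then at the transition state, then at the product end: C5-N9 0.01, 0.53, 0.96; C2-O7 0.00, 0.28, 0.90; C8-C6 1.13, 1.48, 1.91; C5-C8 1.80, 1.30, 1.00; C6-C2 1.75, 1.37, 0.98; N9-O7 1.90, 1.42, 0.94.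

C5 is the unsubstituted end of the diene, next to the ring methylene, and it meets the nitroso nitrogen N9; C2 is the diene end that bears the ethyl group, and it meets the nitroso oxygen. For these two new bonds the calculation finds that among the bonds that form or break the one furthest along at the transition state is C5-N9, which forms, at 55% of its change in bond order; the one least far along is C2-O7, which forms, at 31%. The reacting atoms make a ring of six at the exo transition state. The transition state has a single imaginary frequency of 420i cm-1; of the stretching of the two forming bonds in that mode C5-N9 makes up the largest share, 90%.

Again reactant end, transition state, product end of the path: the labelled atoms' IAO charges, at B3LYP-D3(BJ)/def2-SVP, in e: C5 -0.16, -0.07, -0.02; C8 -0.16, -0.13, -0.14; C6 -0.18, -0.13, -0.16; C2 0.02, 0.08, 0.22; N9 0.09, 0.01, -0.10; O7 -0.25, -0.37, -0.35.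

O7 is the terminal oxygen of the nitroso group, bonded in the drawing only to N9, which holds the methyl group. In the computed charges, the largest shift toward negative charge among the labelled atoms on the way to the transition state is O7's: 0.12 e. About half of the shift in charge on the labelled atoms is done by the transition state. O7 is also the atom where the bond to N9 and the new bond to the ethyl-bearing ring carbon meet. Added up over the changing bonds that end at one atom, the Wiberg orders at the reactant end of the path, at the transition state and at the product end come to: O7 (C2-O7 and N9-O7): 1.90, 1.70, 1.84, lowest at the transition state.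

For the cycloaddition of the nitroso group across the diene we arrive at a barrier in electronic energy above the separated molecules at ωB97M-V/def2-TZVP//B3LYP-D3(BJ)/def2-SVP in the gas phase that comes to 19.5 kcal/mol.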